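`Fc1ccc(/[CH:3]=[CH:9]/[CH2:2][O:4][C:6](C(F)(F)F)=[NH:8])cc1`

N8-C3 forms and O4-C2 breaks. You will find both bonds in this reaction: `Fc1ccc(/[CH:3]=[CH:9]/[CH2:2][O:4][C:6](C(F)(F)F)=[NH:8])cc1>>Fc1ccc([C@@H:3]([NH:8][C:6](C(F)(F)F)=[O:4])[CH:9]=[CH2:2])cc1`. The step drawn here, read from left to right, is a [3,3]-sigmatropic rearrangement of an allylic imidate to an amide (the Overman type). What do you have on the left? A molecule whose reacting part is an open chain, and you can read it from one end to the other. C6 is the imidate carbon: it carries a trifluoromethyl group, a double bond to N8 and a single bond to O4. N8 bears one hydrogen. O4 is bonded to the methylene carbon C2, C2 is joined to C9, and C9 and C3 share a double bond, drawn trans. C3 bears one hydrogen and a benzene ring with fluorine para to the chain. Where do N8 and C3 stand? At the two ends of a chain of six atoms: N8, C6, O4, C2, C9, C3. At the saddle point these reacting atoms form a ring of six atoms, a chair. Beside N8-C3 and O4-C2, what else has to change? Four bonds change their order. C6-O4 rises to a double bond and N8-C6 drops to a single bond. C2-C9 rises to a double bond and C9-C3 drops to a single bond. What is new in the product, then? C6 is now the carbonyl carbon of an amide, with N8 as its nitrogen. C2 is a terminal methylene end of a vinyl group. C3 is a stereocentre, drawn with one configuration, and bears N8, the vinyl group, the fluorinated ring and its hydrogen. Geometries from B3LYP-D3(BJ)/def2-SVP; on them electronic energies in the gas phase, barriers from the reactant at its lowest located minimum. Between M06-2X/def2-TZVP and ωB97M-V/def2-TZVP this step's barrier moves by -3.0 kcal/mol: from 38.5 kcal/mol to 35.5 kcal/mol. Eight of ten of the 85 steps of its class computed alike show a move between -3.0 kcal/mol and -1.4 kcal/mol, with a median of -2.1 kcal/mol: this step lies at the lower edge of that span. Add the class's median to a barrier at M06-2X/def2-TZVP: in eight of ten or more of these steps the sum lay within 0.9 kcal/mol of the barrier at ωB97M-V/def2-TZVP; on a next step of the class allow for as much. For this step the sum is 36.4 kcal/mol and the barrier at ωB97M-V/def2-TZVP 35.5 kcal/mol: 0.9 kcal/mol apart, within the allowance; with nothing added the two barriers lie 3.0 kcal/mol apart; this step is itself among the 85 steps counted.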